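`CC[N-:3]/[N+:2](C)=[N:5]/C.CO[C:6]#[CH:9]>>CC[N:3]1[N:2](C)[N:5](C)[CH:9]=[C:6]1OC`

`C/[N:5]=[N+:2](\C)[N-:3]C(=O)C(F)(F)F.CO[C:6]#[CH:9]>>CO[C:6]1=[CH:9][N:5](C)[N:2](C)[N:3]1C(=O)C(F)(F)F`

The two reactions shown share their class: either one, taken from left to right as drawn, is a 1,3-dipolar cycloaddition of an azimine to an alkyne.

The ethyl member and the trifluoroacetyl member share one alkyne, which bears a methoxy group on C6 and a hydrogen on C9, and one chain of three nitrogen atoms. In that chain N2 stands in the middle with a methyl group and a formal positive charge, N5 stands at one end with a methyl group and a double bond to N2, and N3 stands at the other end with a formal negative charge. The left-hand side of each reaction is two separate molecules, the azimine and the alkyne; the right-hand side is one molecule with a five-membered ring of N3, N2, N5, C9 and C6. In both members the right-hand side has two bonds that the left-hand side lacks: N5-C9 and N3-C6. The triple bond C6-C9 is a double bond in the ring, and N5-N2 drops to a single bond. The formal charges on N2 and N3 are gone. The one group that is changed stands on N3: an ethyl group in the ethyl member, and a trifluoroacetyl group, bound through its carbonyl carbon, in the trifluoroacetyl member. N3 is itself an atom whose bonds change. The group stands directly on it on each side: at the end of the chain on the left-hand side, and on the ring atom bonded to N2 and C6 on the right-hand side.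

The level B3LYP-D3(BJ)/def2-SVP and the gas phase are common to the four reaction energies; right-hand side less left-hand side, taken between the separate, relaxed molecules of the two sides: that is either member's reaction energy; reactants and products keep the structures optimised at B3LYP-D3(BJ)/def2-SVP, where their harmonic frequencies are computed as well; two reaction energies within 1.0 kcal/mol of each other are too close to call; otherwise the more negative one is named as the lower; the conditions behind a free energy are an ideal gas at 1 atm for each molecule, and 298.15 K; both reactions join two molecules into one; the entropy lost with the free motion of two molecules enters only the free energy, with a plus sign.

The ethyl member's reaction energy in electronic energy amounts to -62.6 kcal/mol, the trifluoroacetyl member's to -69.5 kcal/mol: a difference of 6.9 kcal/mol, and the trifluoroacetyl member lies lower.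

Taken in free energy, the reaction energy is -44.6 kcal/mol in the ethyl member's case and -50.3 kcal/mol in the trifluoroacetyl member's, so that the trifluoroacetyl member lies 5.7 kcal/mol lower.

The difference, the trifluoroacetyl member's reaction energy less the ethyl member's, is what a formal exchange would cost or give: the trifluoroacetyl member's reaction forwards together with the ethyl member's backwards.

On going from electronic energy to free energy the reaction energy of the ethyl member shifts by +18.0 kcal/mol, the one of the trifluoroacetyl member by +19.2 kcal/mol; the difference between the two changes by 1.2 kcal/mol, from -6.9 kcal/mol to -5.7 kcal/mol.

For this class the count runs over 570 pairs, which draw on 377 reactions: the median sizes are 17.1 kcal/mol for the shift of a reaction energy and 0.7 kcal/mol for the change of a difference; in eight pairs out of ten the change stays at 1.3 kcal/mol or less; ranking is possible in electronic energy for 447 pairs: in free energy the ranking comes out the same in 418, opposite in 1, too close to call in 28; this pair was itself counted.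

If the pair is a new one of this class, the difference in free energy can be put equal to the one in electronic energy, a rule that is off by 1.3 kcal/mol or less eight times out of ten; the lower member stays the lower in 418 of 447 pairs that can be ranked; one reaction energy alone shifts by 17.1 kcal/mol in the median, at least double the 0.7 kcal/mol of a difference; whether the harmonic treatment is right in itself, these counts do not say.

Carried over unchanged, this pair's difference would be off by 1.2 kcal/mol, within the 1.3 kcal/mol allowed; the ranking is the same both times: the trifluoroacetyl member lies lower in electronic energy and in free energy.

How often such an estimate holds was counted on some computed cases of the class; for further cases it may hold less often.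

On the same geometries the more reliable ωB97M-V/def2-TZVP gives electronic reaction energies of -63.3 kcal/mol for the ethyl member and -66.9 kcal/mol for the trifluoroacetyl member.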